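What could the forecaster see? It had the drawn structures, the list of bonds that change and the level of the calculation. It had no number of the calculation: no energy, no length and no bond order.

The step as drawn is `C[C:10]1=[C:8](C(=O)C(F)(F)F)[O:9][C:2](=[O:5])[C:3]1=[O:1]>>C[C:10]([C:8](C(=O)C(F)(F)F)=[O:9])=[C:3]=[O:1].[C-:2]#[O+:5]`. As drawn, from left to right, this step is a loss of carbon monoxide from a furan-2,3-dione to an alpha-oxoketene.

What can be read off the drawing? The reactant `C[C:10]1=[C:8](C(=O)C(F)(F)F)[O:9][C:2](=[O:5])[C:3]1=[O:1]` is drawn with a five-membered ring. The ring atoms are O9, C2, C3, C10 and C8. C2 bears O5 as a carbonyl oxygen and C3 bears O1 in the same way. C8 carries a trifluoroacetyl group and C10 carries a methyl group.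

Which bonds have to go? Two bonds break, O9-C2 and C2-C3, and both of them end at C2. C2 and O5 leave as carbon monoxide `[C-:2]#[O+:5]`. The remaining atoms stay in one open chain, the alpha-oxoketene `C[C:10](=[C:3]=[O:1])[C:8](=[O:9])C(=O)C(F)(F)F`. In that chain O9-C8 rises to a double bond, C3-C10 rises to a double bond and C10-C8 drops to a single bond. For C3-O1 and C2-O5 the computed bond orders will have to speak.

Which of the two breaking bonds should give way more readily? The forecaster reasoned that C2-C3, joining two carbonyl carbons, was the weaker bond. It expected C2-C3 to stretch first and furthest. The forecaster argued that O9-C2 would lag and would be only partly broken at the transition state. The oxygen should stabilise the departing fragment by conjugation until late.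

Where on the path should the transition state stand, and how high? The forecaster reasoned that the product side would gain a very strong triple bond and two conjugated carbonyl groups. It concluded that the transition state should be central. It guessed a figure for the barrier and a length for each of the two breaking bonds.

What kind of path does the calculation find? The path crosses a saddle point with a single imaginary frequency of 245i cm-1, and the path has a single stage. Of the stretching of the two breaking bonds in the imaginary mode, C2-C3 makes up 65%.

How far apart have the atoms moved at that point? Start with O9-C2, where the calculation has an O9-C2 distance of 1.39 Å at the reactant end of the path and an O9-C2 distance of 2.13 Å at the transition state. The forecast of 1.72 Å for O9-C2 came out 0.41 Å too short.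

Now the carbon-carbon bond. The computed structures give a C2-C3 distance of 1.56 Å at the reactant end of the path and a C2-C3 distance of 2.07 Å at the transition state. The forecast of 2.10 Å for C2-C3 came out 0.03 Å too long, which counts as a hit.

Distances are one measure, and electrons are another. By bond order is meant the Wiberg bond order in the IAO basis, by charge the IAO charge, at B3LYP-D3(BJ)/def2-SVP. The two breaking bonds stand at an O9-C2 bond order of 0.21 at the transition state and a C2-C3 bond order of 0.36. In the chain that stays behind, the optimised structure has an O9-C8 bond order of 1.58, a C3-C10 bond order of 1.39 and a C10-C8 bond order of 1.23. The two carbonyl bonds show a C2-O5 bond order of 2.43 and a C3-O1 bond order of 1.97.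

What happens to the charges on the atoms of the breaking bonds? O9 has -0.31 e on O9 at the reactant end of the path and -0.40 e on O9 at the transition state. For C2 the values are 0.47 e on C2 at the reactant end of the path and 0.28 e on C2 at the transition state. For C3 they are 0.30 e on C3 at the reactant end of the path and 0.43 e on C3 at the transition state.

Where, then, does the transition state stand on the path? O9-C2 has covered 80% of the way to its product bond order, and C2-C3 has covered 59% of the way to its product bond order. The two breaking bonds have made 69% of their change in bond order on average. Along the path C2-C3 lags behind O9-C2. The forecaster's guess that C2-C3 would stretch first and furthest, with O9-C2 lagging, does not hold. The blind forecast that the transition state would be central does not hold: the transition state is late.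

That leaves the energy of the step. Unless something else is named, an energy here is an electronic energy at ωB97M-V/def2-TZVP on geometries from B3LYP-D3(BJ)/def2-SVP in the gas phase, and a barrier is counted from the minimum at the reactant end of the path. The two ends of the path are separated by a 13.9 kcal/mol reaction energy in electronic energy between the minima at the two ends of the path at ωB97M-V/def2-TZVP//B3LYP-D3(BJ)/def2-SVP in the gas phase. The climb itself comes out as a barrier of 30.9 kcal/mol in electronic energy above the minimum at the reactant end of the path at ωB97M-V/def2-TZVP//B3LYP-D3(BJ)/def2-SVP in the gas phase. The blind forecast of 28.0 kcal/mol for the barrier in electronic energy above the minimum at the reactant end of the path at ωB97M-V/def2-TZVP//B3LYP-D3(BJ)/def2-SVP in the gas phase came out 2.9 kcal/mol too low.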